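`C[C:5]#[N+:9][CH-:7][C:4](Oc1ccccc1)=[CH2:3]`

Which bonds around C5, C3, C4 and C7 have to be made and broken in `C[C:5]#[N+:9][CH-:7][C:4](Oc1ccccc1)=[CH2:3]>>C[C:5]1=[N:9][CH:7]=[C:4](Oc2ccccc2)[CH2:3]1`?

The step drawn here, read from left to right, is a 1,5-electrocyclisation of a C-vinyl nitrile ylide.

Let us take the bonds one at a time, beginning with the one that has to be made. C5-C3 forms, and it joins two atoms that stand apart in the open chain on the left: C5, the carbon of the triple bond, and C3, the methylene end of the vinyl part. Now look for a bond that has to be broken. You will find none, as every pair of atoms bonded on the left is still bonded on the right. The changes elsewhere are changes of drawn order. C5-N9 is a triple bond on the left and a double bond on the right. C4-C3 drops to a single bond. C7-C4 rises to a double bond. Next, the charges: the left-hand molecule carries a formal plus charge on N9 and a formal minus charge on C7, whereas the right-hand molecule is drawn with no formal charges. That product is a five-membered ring containing one nitrogen, closed through the new bond. As for the groups at the reacting atoms, C5 bears a methyl group, C4 bears a phenoxy group through its oxygen, C3 bears two hydrogens, and C7 bears one hydrogen.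

The level is B3LYP-D3(BJ)/def2-SVP in the gas phase, for geometries and harmonic frequencies too; the two reaction energies told here are taken between the reactant and the product, each at its lowest located minimum, as the product side's energy less the reactant side's; throughout this class one molecule becomes another; 298.15 K, every species an ideal gas at 1 atm. For this step the calculation gives a reaction energy of -38.9 kcal/mol in electronic energy and of -34.8 kcal/mol in free energy: its correction is +4.1 kcal/mol. Zero-point energy and thermal enthalpy give +1.2 kcal/mol of the correction, the entropy term +2.9 kcal/mol. Across all classes, over 14,077 computed steps in which one molecule becomes another (none larger than 26 non-hydrogen atoms), the middle one of the corrections is 0.0 kcal/mol; four in five stay between -1.7 kcal/mol and +2.8 kcal/mol; for a step whose class is not counted, that gives: the electronic reaction energy as it stands, margin 2.8 kcal/mol. The 99 steps counted for this class have their median correction at +3.4 kcal/mol, and four in five of the corrections lie between +2.6 kcal/mol and +4.0 kcal/mol; this step's own correction lies over that range. The finer rule puts the reaction energy in free energy of a further step of the class at its electronic reaction energy plus 3.4 kcal/mol, margin 0.8 kcal/mol (how far that range reaches from its median); it is the correction's spread that the margin measures: how accurate the reaction energy is at this level is another matter. On this step the coarser rule adds nothing: -38.9 kcal/mol against -34.8 kcal/mol computed, 4.1 kcal/mol apart, outside the coarser rule's margin of 2.8 kcal/mol. The class's rule, worked likewise: -38.9 kcal/mol plus 3.4 kcal/mol gives -35.5 kcal/mol, 0.7 kcal/mol from the computed -34.8 kcal/mol, inside the class's margin of 0.8 kcal/mol; here the class's rule comes nearer; a step beyond the end of the class's range that lies nearer the median can still lie inside the class's margin, which is that range's longer side. On the same geometries the more reliable ωB97M-V/def2-TZVP gives this step an electronic reaction energy of -47.1 kcal/mol.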